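`[H]/[N:3]=[CH:1]/C.[H]/N=[C:6](\C)[OH:7]`

Reading the drawing for my own later use, each reacting carbon carries a methyl group, C1 in the imine and C6 in the other partner: `[H]/[N:3]=[CH:1]/C.[H]/N=[C:6](\C)[OH:7]>>[H]/N=[C:6](\C)[NH:3][CH:1](C)[OH:7]`. A class here gathers steps in which the same bonds change; in this step a carbon-nitrogen bond forms, a carbon-oxygen bond forms, a carbon-oxygen bond breaks and a carbon-nitrogen double bond becomes a single bond; its fellow members are steps that start from two molecules, from a public data set, recomputed here. Membership goes by the changing bonds and by which of them share an atom, not by what else the molecules bear; the largest member has 10 non-hydrogen atoms.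

The partner holding C1 is ethanimine, the imine of acetaldehyde: C1 bears one hydrogen and the methyl group and is double-bonded to N3, and N3 bears one hydrogen. The other partner is acetimidic acid, the imidic acid tautomer of acetamide: C6 bears the methyl group, the hydroxyl oxygen O7 and a doubly bonded, unlabelled imino nitrogen. Note to self: O7 is the atom that changes partners here. The C6-N3 bond forms, joining the imine nitrogen to the acid carbon. The O7-C1 bond forms, placing the hydroxyl oxygen on the imine carbon. C6-O7 breaks, and C1-N3 drops to a single bond. At the saddle point C6, N3, C1 and O7 form a ring of four atoms. In the product, C6 bears N3 where O7 stood, and C1 has four single bonds: to its hydrogen, its methyl group, the hydroxyl O7 and N3, which now links C1 to C6.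

On geometries from B3LYP-D3(BJ)/def2-SVP throughout: electronic energies in the gas phase, with barriers from the separated molecules. At B3LYP/def2-SVP this step's barrier is 60.4 kcal/mol, at B3LYP-D3(BJ)/def2-SVP 55.2 kcal/mol: a move by -5.2 kcal/mol. Over 70 steps of the class, computed alike, that change has a median of -5.7 kcal/mol; its middle eight tenths run from -7.2 kcal/mol to -4.4 kcal/mol: this step lies inside that span. What carries over to a next step computed alike is the barrier at B3LYP/def2-SVP plus the class's median, with an allowance of 1.5 kcal/mol, as an estimate of the barrier at B3LYP-D3(BJ)/def2-SVP: the sum lay that near in eight of ten or more of the steps counted. Two distances for this step: 5.2 kcal/mol between its barriers at B3LYP/def2-SVP and at B3LYP-D3(BJ)/def2-SVP as they stand, 0.5 kcal/mol once the median is added (54.7 kcal/mol): the latter is within the allowance. This step belongs to the 70 steps counted.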